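Here is the step on the board today: `C[C:4]([CH:5]=[CH2:2])=[CH2:9].N#Cc1cccc([CH:3]=[O:7])c1>>C[C:4]1=[CH:5][CH2:2][O:7][C@@H:3](c2cccc(C#N)c2)[CH2:9]1`. The forecaster reasoned at once that an uncatalysed carbonyl group should be a weak partner for a diene. As drawn, from left to right, this step is a hetero-Diels-Alder reaction of a diene with a heterodienophile. Partner A is `[CH2:2]=[CH:5][C:4](=[CH2:9])C`, which bears C2, C4, C5 and C9, and partner B is `N#Cc1cccc([CH:3]=[O:7])c1`, which bears C3 and O7.

Now read the drawing with me. The methyl group stands on C4, and the cyano group stands on the benzene ring attached to C3. C9-C3 and C2-O7 are the two new bonds. C4-C5 rises to a double bond, and C9-C4, C5-C2 and C3-O7 each drop to a single bond. The product holds a ring of six atoms.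

Could the cyano group help the carbonyl group? The forecaster reasoned that it should help only modestly from its meta position. It expected a barrier above that of an activated alkene dienophile. And what about the shape of the transition state? The methyl group should make C9 the more nucleophilic end of the diene, and the carbonyl carbon C3 should be the electrophilic site. The forecaster expected C9-C3 to be much further advanced, and it expected C2-O7 to stay long. The forecaster concluded that the long C2-O7 distance would keep the overall picture central.

So much for the forecast. You have the reasoning in hand, so let us open the calculation one item at a time.

How long is the new carbon-carbon link? In the calculation it has a C9-C3 distance of 1.53 Å at the product end of the path and a C9-C3 distance of 2.08 Å at the transition state. The forecast of 2.05 Å for C9-C3 proved 0.03 Å too short, which counts as a hit. And the other end of the ring? The optimised structures have a C2-O7 distance of 1.42 Å at the product end of the path and a C2-O7 distance of 2.00 Å at the transition state. The forecast of 2.45 Å for C2-O7 proved 0.45 Å too long.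

Lengths are one measure, and bond orders are another. The bond orders are of Wiberg's kind, in the IAO basis and the charges are IAO charges, at B3LYP-D3(BJ)/def2-SVP. For the two new bonds, the bond order of C9-C3 at the transition state, 0.45, is larger than that of C2-O7, 0.38. The carbon skeleton of the diene carries a bond order of 1.39 for C4-C5 at the transition state, a bond order of 1.37 for C9-C4 and a bond order of 1.46 for C5-C2. The carbonyl group carries a bond order of 1.41 for C3-O7. How far have the two new bonds come? C9-C3 stands at 45% of its change in bond order, and C2-O7 stands at 39% of its change in bond order. On average the two forming bonds stand at 42% of their change in bond order. The blind forecast that the transition state would be central holds: the transition state is central. Along the path the bonds change in one stage.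

What happens to the electrons between the partners? Partner A has given up 0.25 e of charge at the transition state, and partner B has taken up 0.25 e of charge at the transition state. Turn to the orbitals: the gap from the HOMO of partner B to the LUMO of partner A at B3LYP-D3(BJ)/def2-SVP, 6.9 eV, is larger than the gap from the HOMO of partner A to the LUMO of partner B at B3LYP-D3(BJ)/def2-SVP, 3.9 eV.

Now for the energy of all this. Unless something else is named, barriers are counted from the separated molecules and given in electronic energy, in the gas phase, at ωB97M-V/def2-TZVP//B3LYP-D3(BJ)/def2-SVP. What does it cost to bend the two partners, and what comes back? The 28.8 kcal/mol of electronic energy to distort partner A, the 12.4 kcal/mol of electronic energy to distort partner B and the electronic interaction energy of -24.5 kcal/mol between them add up to the barrier of 16.7 kcal/mol in electronic energy above the separated molecules at B3LYP-D3(BJ)/def2-SVP in the gas phase. For the complete step, the calculation has a reaction energy of -26.4 kcal/mol at ωB97M-V/def2-TZVP//B3LYP-D3(BJ)/def2-SVP in the gas phase, in electronic energy, between the separate, relaxed molecules of the two sides. How high is the barrier itself? The barrier in electronic energy above the separated molecules in the gas phase, always with the saddle point and the minima on both sides as optimised at B3LYP-D3(BJ)/def2-SVP, comes to 16.7 kcal/mol at B3LYP-D3(BJ)/def2-SVP, 15.9 kcal/mol at B3LYP-D3(BJ)/6-31G(d), 22.0 kcal/mol at M06-2X/def2-TZVP, 21.6 kcal/mol at ωB97X-D/6-311+G(d,p) and 22.0 kcal/mol at ωB97M-V/def2-TZVP. The blind forecast of 27.0 kcal/mol for the barrier in electronic energy above the separated molecules at ωB97M-V/def2-TZVP//B3LYP-D3(BJ)/def2-SVP in the gas phase proved 5.0 kcal/mol too high.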